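`N#CC[N+:5](=[CH2:10])[CH-:9]/[CH:1]=[CH:2]\[CH3:8]`

The bonds to be made and broken, H8-C10 and H8-C8, belong to the reaction `N#CC[N+:5](=[CH2:10])[CH-:9]/[CH:1]=[CH:2]\[CH3:8]>>N#CC[N:5]([CH3:10])/[CH:9]=[CH:1]\[CH:2]=[CH2:8]`. As drawn, from left to right, this step is a [1,6] shift of hydrogen from a methyl group, cis to the dipole on the far carbon of the vinyl group, to the methylene end of a vinyl azomethine ylide, giving an N-methyl-1-aminodiene. H8-C10 forms and H8-C8 breaks. In the reactant, N5 bears the formal positive charge, a cyanomethyl group and a double bond to the methylene carbon C10. C9, joined to N5 by a single bond, bears the formal negative charge and one hydrogen. A single bond links C9 to C1, C2-C1 is drawn double, and C2 bears the methyl carbon C8, which holds H8 and two further hydrogens. In the product, N5-C10 drops to a single bond, and C10 is a methyl carbon on a neutral nitrogen. C1-C9 rises to a double bond, C2-C1 drops to a single bond and C8-C2 rises to a double bond, and C8 is a terminal methylene carbon. In this class one molecule passes through the saddle point; level, geometries and harmonic frequencies: B3LYP-D3(BJ)/def2-SVP, gas phase; both barriers count from the reactant at its lowest located minimum. The energy that vibrations keep at absolute zero, the zero-point energy, differs between starting point and saddle point: that difference is added to the electronic barrier. A correction of -1.4 kcal/mol leads from this step's barrier of 5.2 kcal/mol in electronic energy to 3.8 kcal/mol with zero-point energy. The corrections of 127 counted steps of the class have a median of -1.6 kcal/mol; four fifths lie from -2.1 kcal/mol to -1.2 kcal/mol; the step told here lies inside that range. The rule to carry over: electronic barrier less 1.6 kcal/mol gives the barrier with zero-point energy, within 0.5 kcal/mol for at least four in five counted steps. For this step the median correction gives 3.6 kcal/mol, the computed barrier 3.8 kcal/mol: a gap of 0.2 kcal/mol, inside the margin.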